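Which bonds have to be made and broken, atom by atom, in `CC(C)/[CH:1]=[S+:9]/[O-:8].C[C:6](C)=[CH2:7]>>CC(C)[C@H:1]1[S:9][O:8][CH2:7][C:6]1(C)C`?

The step drawn here, read from left to right, is a 1,3-dipolar cycloaddition of a sulfine (a thiocarbonyl oxide) to an alkene. This sulfine has two forms, and this step starts from the one with the larger group on carbon across from the oxygen; its barrier and reaction energy count from that form alone.

What is each molecule? In the sulfine, C1 carries one hydrogen and an isopropyl group and is doubly bonded to S9. S9 bears a formal positive charge and is singly bonded to O8, which bears a formal negative charge. In the alkene, C6 carries two methyl groups and is doubly bonded to C7, a methylene end.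

Which bonds change? Two bonds form: C1-C6, joining the sulfine carbon to the carbon with the two methyl groups, and O8-C7, joining the oxygen to the methylene end. No bond in the drawing breaks. C1-S9 drops to a single bond, and C6-C7 drops to a single bond.

What does the drawing give as product? It is a ring of five atoms, in the order C1, S9, O8, C7, C6, and it bears no formal charge. C1 is a stereocentre there, drawn as one configuration.

A barrier is counted from the separated molecules; the structures are the gas-phase ones throughout, and a solvent model is laid on them in single-point calculations; the barriers told here are electronic energies, all at B3LYP-D3(BJ)/def2-SVP. In the gas phase this step's barrier is 12.9 kcal/mol; in a conductor-like polarizable continuum model of toluene it is 14.1 kcal/mol: a change of +1.2 kcal/mol. Among the steps counted for the class, 492 in all, the shift of the barrier has +1.3 kcal/mol as its median and +0.7 kcal/mol to +1.9 kcal/mol as the span of eight in ten; this step, itself counted, lies within that span. As for a further step of this class, the barrier in the gas phase plus 1.3 kcal/mol serves as the estimate of the one in the conductor-like model of toluene; that estimate has a margin of 0.6 kcal/mol, the farthest that the span runs from its median; that margin is on the change of medium alone. Taking this step as the case, 12.9 kcal/mol plus 1.3 kcal/mol is 14.2 kcal/mol; the barrier computed in the conductor-like model of toluene is 14.1 kcal/mol, a distance of 0.1 kcal/mol, inside the margin; had nothing been added, 1.2 kcal/mol would lie between the two. The def2-SVP basis is too small for the bonds of oxidised sulfur. With the geometries unchanged, a better level, ωB97M-V/def2-TZVP, gives this step a gas-phase barrier of 24.4 kcal/mol.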